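`[H]/N=[C:3](\C)[NH:5][CH:6]=O`

A methyl group and an imine nitrogen bearing one hydrogen sit on C3, whose remaining neighbour is N5; N5 bears one hydrogen and is bonded to C6, a formyl carbon with its oxygen and H6: `[H]/N=[C:3](\C)[NH:5][CH:6]=O>>[H]/N=[CH:3]\C.O=[C:6]=[NH:5]`. A carbon-hydrogen bond forms, a carbon-hydrogen bond breaks, a carbon-nitrogen bond breaks and a carbon-nitrogen single bond becomes a double bond: this pattern the step shares with the other members of its class, steps that start from one molecule, all from two public data sets, all recomputed at one level. Of a structure only the changing bonds, and which of them have an atom in common, decide on membership; 10 non-hydrogen atoms is the largest member's size. The reactant is a single open chain, an acetamidine whose nitrogen N5 carries a formyl group. C3 is the central carbon of the amidine unit, with a double bond to the imine nitrogen and a single bond to N5. C6 has a double bond to oxygen, a single bond to N5 and a bond to H6. Both carbons that take part in the hydrogen's change of partner are thus bonded to N5 in the reactant. C6-H6 breaks and C3-H6 forms. In the same step, C3-N5 breaks, and N5-C6 rises to a double bond. At the saddle point, C3, N5, C6 and H6 form a ring of four atoms. The step yields two molecules. `[H]/N=[CH:3]\C` is an imine in which C3 now bears the former H6, the methyl group and the imine nitrogen; `[NH:5]=[C:6]=O` is isocyanic acid, in which C6 bears only N5 and the oxygen, each by a double bond. One level throughout, B3LYP-D3(BJ)/def2-SVP, geometries and harmonic frequencies included; 298.15 K, an ideal gas at 1 atm; in this class one molecule passes through the saddle point; each barrier is taken from the minimum at the reactant end of the path. Three terms lead from the electronic barrier to the free energy of activation: zero-point energy, thermal enthalpy, and minus the temperature times the entropy, each as a change. This step's barrier: 85.8 kcal/mol in electronic energy, 80.2 kcal/mol in free energy; the correction is -5.6 kcal/mol. By itself the entropy term is -0.6 kcal/mol: on one molecule's way to the saddle point, translation and nearly all rotation stay as they were. The class is counted over 83 steps: their median correction is -3.5 kcal/mol, and four in five of them fall between -5.1 kcal/mol and -2.4 kcal/mol; the step told here lies under that range. To estimate a further step of this class, take 3.5 kcal/mol off its electronic barrier and expect to be within 1.6 kcal/mol, as for at least four in five counted steps. Applied here the rule yields 82.3 kcal/mol, the calculation 80.2 kcal/mol; that leaves 2.1 kcal/mol, which is outside the margin.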